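`N#CC[C:1](CC#N)=[S+:5][O-:4].c1coc([C:9]#[CH:3])n1>>N#CC[C:1]1(CC#N)[S:5][O:4][C:9](c2ncco2)=[CH:3]1`

`N#CC[C:1](CC#N)=[S+:5][O-:4].FC(F)(F)[C:9]#[CH:3]>>N#CC[C:1]1(CC#N)[S:5][O:4][C:9](C(F)(F)F)=[CH:3]1`

Each of the two reactions drawn here, read from left to right, is a 1,3-dipolar cycloaddition of a sulfine (a thiocarbonyl oxide) to an alkyne.

In the oxazol-2-yl member and the trifluoromethyl member alike, the sulfine is one and the same molecule. Its C1 carries two cyanomethyl groups and a double bond to S5; S5, with a formal positive charge, is bonded to O4, with a formal negative charge. The partner in each member is a terminal alkyne, with a triple bond between C3, which bears the hydrogen, and C9. In both reactions two bonds form: C1-C3 and O4-C9. C1-S5 drops to a single bond, C3-C9 becomes a double bond, and no bond breaks as drawn. The formal charges on S5 and O4 are absent from the drawn products.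

The one group that is changed stands on C9, an atom of the new bond O4-C9, and C9 is bonded to C3, the atom of the new bond C1-C3. In the oxazol-2-yl member this group is an oxazole ring, joined to C9 through the ring carbon that lies between the ring oxygen and the ring nitrogen; in the trifluoromethyl member it is a carbon bearing three fluorine atoms. Each product holds a five-membered ring of C1, C3, C9, O4 and S5. In that ring C1 keeps both cyanomethyl groups, C3 keeps its hydrogen, and C9 keeps the group that defines the member.

Which barrier is the lower is said only for gaps over 1.0 kcal/mol; the two barriers have one kind of zero: the separated molecules; one set of geometries, from B3LYP-D3(BJ)/def2-SVP, serves both levels; electronic energy and the gas phase hold for every barrier here.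

The barriers at B3LYP-D3(BJ)/def2-SVP are 9.9 kcal/mol for the oxazol-2-yl member and 10.7 kcal/mol for the trifluoromethyl member: 0.8 kcal/mol apart, and so too close to call.

At B3LYP-D3(BJ)/def2-TZVP, the oxazol-2-yl member has a barrier of 16.4 kcal/mol and the trifluoromethyl member one of 18.8 kcal/mol; between the two lies a gap of 2.4 kcal/mol, the oxazol-2-yl member being the lower.

From B3LYP-D3(BJ)/def2-SVP to B3LYP-D3(BJ)/def2-TZVP the oxazol-2-yl member's barrier moves by +6.5 kcal/mol and the trifluoromethyl member's by +8.1 kcal/mol; the gap between the two, counted as the trifluoromethyl member's barrier less the oxazol-2-yl member's, changes from +0.8 kcal/mol to +2.4 kcal/mol, by 1.6 kcal/mol.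

Taking the counted pairs of the class together, 562 pairs of 457 reactions, a single barrier moves by a median of 8.1 kcal/mol, the gap of a pair by a median of 0.6 kcal/mol, signs left aside; eight of ten gaps keep within 1.0 kcal/mol; the order that is called at B3LYP-D3(BJ)/def2-SVP, in 276 pairs, stands at B3LYP-D3(BJ)/def2-TZVP in 217, is turned round in none and is too close to call in 59; this pair is among those counted.

If a further pair of this class is in question, the gap at B3LYP-D3(BJ)/def2-SVP carries over to B3LYP-D3(BJ)/def2-TZVP as it is, within 1.0 kcal/mol in eight cases of ten; against a gap's 0.6 kcal/mol, a barrier's own median move is 8.1 kcal/mol: twice as much or more; none of these numbers says how accurate either level is.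

The gap of this pair moves by 1.6 kcal/mol, which lies beyond the 1.0 kcal/mol of eight in ten; too close to call at B3LYP-D3(BJ)/def2-SVP, the pair's order is called at B3LYP-D3(BJ)/def2-TZVP: the oxazol-2-yl member has the lower barrier.

How often such an estimate holds was counted on some computed cases of the class; for further cases it may hold less often.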